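In `CO/[C:8]([CH3:1])=[CH:7]/[C:5](C)=[O:2]>>CO[C:8](=[CH2:1])/[CH:7]=[C:5](/C)[OH:2]`, the bond H1-O2 has to form and the bond H1-C1 has to break. The step drawn here, read from left to right, is a [1,5] sigmatropic shift of hydrogen from a methyl group, cis to the carbonyl group, to the oxygen of an enone or enal, giving a dienol. The hydrogen H1 starts on the methyl carbon C1, which is attached to C8, and C8 also carries the methoxy group. C8 is joined through a double bond to C7, C7 is joined to the carbonyl carbon C5, and C5 carries the oxygen O2 and a second methyl group. Moving H1 from C1 to O2 rewrites the drawn chain between them: C1-C8 rises to a double bond, C7-C5 rises to a double bond, C8-C7 drops to a single bond and C5-O2 drops to a single bond. The product is a dienol with its hydroxyl group on C5 and its methoxy group on C8.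

Several questions open at this point. How high is the saddle point of this step? Does that height stay one number when the kind of energy changes? From which point is it counted? And where does the step lead?

An energy scale comes first: the level is ωB97M-V/def2-TZVP//B3LYP-D3(BJ)/def2-SVP in the gas phase and the energies are given in electronic energy, unless something else is named; a barrier is counted from the reactant at its lowest located minimum. The saddle point of this step carries a 29.7 kcal/mol barrier in electronic energy above the reactant at its lowest located minimum at ωB97M-V/def2-TZVP//B3LYP-D3(BJ)/def2-SVP in the gas phase. Zero-point energy is the vibrational energy that a molecule retains even in its lowest vibrational state, and a bare electronic energy leaves it out. With this term in place, the step has a 27.1 kcal/mol barrier in electronic energy with zero-point energy above the reactant at its lowest located minimum at ωB97M-V/def2-TZVP//B3LYP-D3(BJ)/def2-SVP in the gas phase. Enthalpy is the next kind, and here the calculation reports a 26.3 kcal/mol barrier in enthalpy above the reactant at its lowest located minimum at ωB97M-V/def2-TZVP//B3LYP-D3(BJ)/def2-SVP in the gas phase. Free energy takes the next place, and the harmonic treatment brings a 28.3 kcal/mol barrier in free energy (harmonic, 1 atm) above the reactant at its lowest located minimum at ωB97M-V/def2-TZVP//B3LYP-D3(BJ)/def2-SVP in the gas phase. The low modes are the next thing to vary: their treatment after Grimme brings a 27.9 kcal/mol barrier in free energy (low modes after Grimme, 1 atm) above the reactant at its lowest located minimum at ωB97M-V/def2-TZVP//B3LYP-D3(BJ)/def2-SVP in the gas phase. The standard state stands at the end of this series, with the computed values a 28.3 kcal/mol barrier in free energy (harmonic, 1 M) above the reactant at its lowest located minimum at ωB97M-V/def2-TZVP//B3LYP-D3(BJ)/def2-SVP in the gas phase and a 27.9 kcal/mol barrier in free energy (low modes after Grimme, 1 M) above the reactant at its lowest located minimum at ωB97M-V/def2-TZVP//B3LYP-D3(BJ)/def2-SVP in the gas phase.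

The question of the zero remains. One molecule enters this step, so there are no separated partners to count from. The path does have a minimum at its reactant end, and that minimum is a starting point of its own. Referred to it, the calculation has a 29.7 kcal/mol barrier in electronic energy above the minimum at the reactant end of the path at ωB97M-V/def2-TZVP//B3LYP-D3(BJ)/def2-SVP in the gas phase.

What remains is the product end of the path. The step has a 17.1 kcal/mol reaction energy in electronic energy between the minima at the two ends of the path at B3LYP-D3(BJ)/def2-SVP in the gas phase. The path shows a 16.2 kcal/mol reaction energy in electronic energy between the minima at the two ends of the path at ωB97M-V/def2-TZVP//B3LYP-D3(BJ)/def2-SVP in the gas phase.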